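What does this step make, and which bonds are new on the product side?

Start with the step as drawn: `C[O:7][C:5]COC(F)(F)F.C[SiH3:6]>>C[O:7][C@H:5](COC(F)(F)F)[SiH2:6]C`. As drawn, from left to right, this step is an insertion of a singlet carbene into the Si-H bond of a hydrosilane.

On the left stands the carbene, whose reacting carbon is C5, drawn with two substituents and no hydrogen. One substituent is a methoxy group, attached through O7. The other is a methylene group, and an oxygen links that methylene to a trifluoromethyl group. The partner is methylsilane, in which Si6 bears a methyl group and three hydrogens, and H6 is one of those hydrogens. No formal charge is drawn on either molecule.

On the right stands one molecule, a silane whose carbon C5 now bears four different groups. The product is drawn with one defined configuration at that centre. Two bonds are new on the product side: C5-Si6 forms and links the two molecules, and C5-H6 forms at the same carbon. One bond is gone: Si6-H6 breaks. H6 is bound to Si6 on the left and to C5 on the right. C5 counts two bonds on the left and four on the right, while Si6 counts four on both sides, the bond to C5 standing where the bond to H6 stood.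

A reaction energy here is the product side's energy less the reactant side's, taken between the separate, relaxed molecules of the two sides; throughout this class two molecules become one; everything here is at B3LYP-D3(BJ)/def2-SVP in the gas phase, the geometries and harmonic frequencies too. This step's reaction energy: -75.0 kcal/mol in electronic energy, -70.1 kcal/mol with zero-point energy; the correction is +4.9 kcal/mol. The correction is a change in zero-point energy, the energy that every vibration keeps even at absolute zero: one molecule made from two has more vibrations than the two had together. Leaving the class aside and counting all 22,029 computed steps in which two molecules become one, none larger than 28 non-hydrogen atoms, the median correction is +4.5 kcal/mol, four in five from +3.4 kcal/mol to +5.6 kcal/mol; where no class is known, add 4.5 kcal/mol to the electronic reaction energy and keep a margin of 1.1 kcal/mol. That margin comes from the classes counted, most of them cycloadditions, and holds less often outside them. In this class by itself 39 steps are counted: a median correction of +5.0 kcal/mol, with four in five from +4.4 kcal/mol to +5.6 kcal/mol; this step's own correction lies inside that range. On a further step of the class the estimate of the reaction energy with zero-point energy is its electronic reaction energy plus 5.0 kcal/mol, give or take 0.6 kcal/mol, as far as that range reaches from the median; what the margin covers is the correction's spread, not the error of a reaction energy. Here the rule by the count of molecules yields -70.5 kcal/mol and the calculation -70.1 kcal/mol: a gap of 0.4 kcal/mol, inside that rule's margin of 1.1 kcal/mol. With the class's median instead, -75.0 kcal/mol plus 5.0 kcal/mol makes -70.0 kcal/mol, 0.1 kcal/mol away from the computed -70.1 kcal/mol, inside the class's margin of 0.6 kcal/mol; the nearer estimate is the class's.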